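You want the bonds that have to be made and broken, named by their atom labels, so start from the labelled reaction: `[H]/[N:5]=[CH:7]\C.O=[CH:2][NH:4]O>>C[C@@H:7]([NH:5][CH:2]=O)[NH:4]O`. Two carbon-nitrogen bonds form, a carbon-nitrogen bond breaks and a carbon-nitrogen double bond becomes a single bond: this step and the other members of its class, steps that start from two molecules, taken from a public data set and computed anew, share this pattern of bonds. The sorting looks at the changing bonds and at which of them share an atom, at nothing beyond in the molecules; the members hold up to 10 non-hydrogen atoms.

What are the two molecules? One is ethanimine: N5 carries a hydrogen and is double-bonded to C7, and C7 carries a hydrogen and a methyl group. The other is N-hydroxyformamide: C2 carries a hydrogen and a doubly bonded oxygen and is joined to N4, and N4 carries a hydrogen and a hydroxyl group. Which bonds do you have to make? C7-N4 forms, and N5-C2 forms. What gives way? N4-C2 breaks, and C7-N5 drops to a single bond. Where do the reacting atoms stand at the saddle point? There C7, N4, C2 and N5 form a ring of four atoms. And what is new in the product? C7 bears its methyl group, its hydrogen, N5 and N4, and is drawn as a stereocentre. N5 bears a hydrogen and the formyl carbon C2, while N4 bears a hydrogen and the hydroxyl group and is bonded to C7.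

One level throughout, B3LYP-D3(BJ)/def2-SVP, gas phase, geometries and harmonic frequencies included; in this class two molecules meet at the saddle point; each barrier is taken from the separated molecules. At absolute zero the vibrations still hold energy, the zero-point energy; its change up to the saddle point corrects the electronic barrier. This step's barrier: 27.9 kcal/mol in electronic energy, 30.1 kcal/mol with zero-point energy; the correction is +2.2 kcal/mol. In the 102 steps counted for this class the median correction is +1.2 kcal/mol, four in five from +0.1 kcal/mol to +1.9 kcal/mol; this step's correction lies over that range. To estimate a further step of this class, add 1.2 kcal/mol to its electronic barrier and expect to be within 1.1 kcal/mol, as for at least four in five counted steps. Checked on this step itself: 29.1 kcal/mol from the rule, 30.1 kcal/mol from the calculation, a distance of 1.0 kcal/mol, inside the margin; the margin is the greater distance from the median to an end of the range, so a step past the end nearer the median may still fall inside it.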